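Look at what the forecaster had in front of it, and let your eye go where its eye went, to the trifluoromethyl group beside the ring nitrogen: `FC(F)(F)c1cccc[n:8]1.CC(C)[C:5](=[O:3])[O:2][OH:7]>>FC(F)(F)c1cccc[n+:8]1[O-:7].CC(C)[C:5]([OH:3])=[O:2]`. As drawn, from left to right, this step is an oxidation of a pyridine at nitrogen to its N-oxide by a peracid. Partner A is `FC(F)(F)c1cccc[n:8]1`, which bears N8, and partner B is `CC(C)[C:5](=[O:3])[O:2][OH:7]`, which bears O2, O3, H7, C5 and O7.

Read the drawing and you can see what must change: N8-O7 forms, H7-O3 forms, O7-H7 breaks and O7-O2 breaks. What did that group mean to somebody with only these structures? The forecaster reasoned that it would pull electron density out of the ring. It reasoned that the lone pair on N8 would then be a poorer nucleophile. And how should the peroxide side respond? The lone pair should attack O7 along the axis of the weak peroxide bond. H7 should pass across to O3 in the same motion.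

How hard should all of that be? The forecaster judged that the poorer nucleophile would push the barrier up. And where should the saddle point sit? The forecaster argued that much of the nitrogen-oxygen bond would have to be built before the peroxide bond gave way. The forecaster expected H7 to stay nearer O7 than O3 at that point. It pictured the transition state near the middle of the path.

Now you can turn to the calculation, and you need its ground rules before any energy: here the level is PBE0-D3(BJ)/def2-SVP//B3LYP-D3(BJ)/def2-SVP in the gas phase, energies are told in enthalpy and a barrier is measured from the complex of the two partners, save where something else is named. Start with the overall step, where the calculation reports a reaction energy of -21.6 kcal/mol between the minima at the two ends of the path, in enthalpy at PBE0-D3(BJ)/def2-SVP//B3LYP-D3(BJ)/def2-SVP in the gas phase. How high is the climb on the way there? You are looking at a barrier that comes to 30.4 kcal/mol above the complex of the two partners, in enthalpy at PBE0-D3(BJ)/def2-SVP//B3LYP-D3(BJ)/def2-SVP in the gas phase. The blind forecast of 20.0 kcal/mol for the barrier in enthalpy above the complex of the two partners at PBE0-D3(BJ)/def2-SVP//B3LYP-D3(BJ)/def2-SVP in the gas phase turned out 10.4 kcal/mol too low.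

Next, the geometry, beginning with the bond to nitrogen. The optimised structures have N8-O7 at 1.27 Å at the product end of the path and N8-O7 at 1.75 Å at the transition state. The forecast of 1.95 Å for N8-O7 turned out 0.20 Å too long.

What about the travelling hydrogen? Its two contacts are O7-H7 at 1.04 Å and H7-O3 at 1.51 Å. The forecast of 1.50 Å for H7-O3 turned out 0.01 Å too short, which counts as a hit.

Now check the peroxide bond, for which the path shows O7-O2 at 1.43 Å at the reactant end of the path and O7-O2 at 1.95 Å at the transition state.

Lengths are one yardstick, and you need a second one for the remaining questions: bond orders are Wiberg bond orders in the IAO basis and charges are IAO charges, at B3LYP-D3(BJ)/def2-SVP. Where has the charge gone? Look at the nitrogen, with -0.24 e on N8 at the reactant end of the path and 0.00 e on N8 at the transition state. Between the two molecules, partner A has given up 0.47 e of charge at the transition state, and partner B has taken up 0.47 e of charge at the transition state.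

So how far has each bond come? Take the two bonds around O7 that involve heavy atoms: O7-O2 has covered 59% of the way to its product bond order at the transition state, and N8-O7 has covered 41% of the way to its product bond order. By this measure the breaking of the peroxide bond is ahead, so the guess that much of the nitrogen-oxygen bond would be built first does not hold. Then take the two bonds to the hydrogen: H7-O3 has covered 28% of the way to its product bond order, and O7-H7 has covered 13% of the way to its product bond order. Across the set, the four forming and breaking bonds have made 35% of their change in bond order on average. The blind forecast that the transition state would be central does not hold: the transition state is early.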